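Begin with the ring of atoms in which the bonds change, and you can read it off the reaction as drawn: `C[CH:6]=[N+:7]=[N-:9].CN(C)C(=O)[CH:8]=[C:2](C)C>>CN(C)C(=O)[C@@H:8]1[N:9]=[N:7][C@@H:6](C)[C:2]1(C)C`. Which atoms are they? Take C6, the carbon of the diazo compound that carries a methyl group, then N7, then N9 at the end of that chain. Go on to C8, the alkene carbon with the dimethylamide group, and to C2, the alkene carbon with two methyl groups. At the saddle point these form a ring of five atoms. The saddle point is s-cis: the oxygen of the carbonyl group on C8 lies on the same side of its bond to C8 as the double bond C2-C8.

As drawn, from left to right, this step is a 1,3-dipolar cycloaddition of a diazo compound to an alkene.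

What do the drawn structures tell you? Two bonds form, C6-C2 and N9-C8. C2-C8 drops to a single bond, and C6-N7 drops to a single bond as well.

The saddle point and the minima on both sides were optimised at B3LYP-D3(BJ)/def2-SVP, and every other level here is a single point on those geometries. That leaves two open questions for you. How high is the barrier at each level? And how far apart do the levels put it?

Unless something else is named, barriers are counted from the separated molecules and given in electronic energy, in the gas phase, at B3LYP-D3(BJ)/def2-SVP. For this step, the calculation gives a barrier of 8.9 kcal/mol at B3LYP-D3(BJ)/def2-SVP in the gas phase, in electronic energy, above the separated molecules. Now the single points. Your next number is a barrier of 12.3 kcal/mol at ωB97M-V/def2-TZVP//B3LYP-D3(BJ)/def2-SVP in the gas phase, in electronic energy, above the separated molecules. Beside it stands a barrier of 11.8 kcal/mol at ωB97X-D/def2-SVP//B3LYP-D3(BJ)/def2-SVP in the gas phase, in electronic energy, above the separated molecules.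

And the far end of the path, the product? Here you have a -30.4 kcal/mol reaction energy at B3LYP-D3(BJ)/def2-SVP in the gas phase, in electronic energy, between the separate, relaxed molecules of the two sides. Next comes a -37.1 kcal/mol reaction energy at ωB97M-V/def2-TZVP//B3LYP-D3(BJ)/def2-SVP in the gas phase, in electronic energy, between the separate, relaxed molecules of the two sides. Then comes a -38.1 kcal/mol reaction energy at ωB97X-D/def2-SVP//B3LYP-D3(BJ)/def2-SVP in the gas phase, in electronic energy, between the separate, relaxed molecules of the two sides.

Now return to the barrier and take each single point against the geometry's own level. What is the shift? Going from B3LYP-D3(BJ)/def2-SVP to ωB97M-V/def2-TZVP//B3LYP-D3(BJ)/def2-SVP, in electronic energy in the gas phase, raises the barrier, counted from the separated molecules, by 3.4 kcal/mol. For the remaining level, going from B3LYP-D3(BJ)/def2-SVP to ωB97X-D/def2-SVP//B3LYP-D3(BJ)/def2-SVP, in electronic energy in the gas phase, raises the barrier, counted from the separated molecules, by 2.9 kcal/mol.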